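`CC(=O)[C:1]#[N+:2][O-:9].COC(=O)[C:5](C(F)F)=[O:3]`

The bonds to be made are C1-O3 and O9-C5, and the step that makes them is drawn as `CC(=O)[C:1]#[N+:2][O-:9].COC(=O)[C:5](C(F)F)=[O:3]>>COC(=O)[C@@:5]1(C(F)F)[O:9][N:2]=[C:1](C(C)=O)[O:3]1`. The step drawn here, read from left to right, is a 1,3-dipolar cycloaddition of a nitrile oxide to a carbonyl group. One partner is `CC(=O)[C:1]#[N+:2][O-:9]`: C1 carries the acetyl group and is triply bonded to N2, and N2 is bonded to O9, with a formal positive charge on N2 and a formal negative charge on O9. The other partner is `COC(=O)[C:5](C(F)F)=[O:3]`: C5 carries the methyl ester group and the difluoromethyl group and is doubly bonded to O3. The atoms C1, N2 and O9 form a chain, and O3 and C5 form a pair: C1 takes up O3 at one end of the chain, and O9 takes up C5 at the other, so a ring closes. The product, `COC(=O)[C@@:5]1(C(F)F)[O:9][N:2]=[C:1](C(C)=O)[O:3]1`, has that ring, five-membered, running through C1, N2, O9, C5 and O3, and it carries no formal charge. In it, C1-N2 is drawn as a double bond where the left side has a triple bond, and O3-C5 drops to a single bond. C5 now holds O3, O9, the ester group and the difluoromethyl group; C1 holds N2, O3 and the acetyl group. The acetyl, ester and difluoromethyl groups stay outside the ring.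

Two conventions apply from here on: energies are given in electronic energy at B3LYP-D3(BJ)/def2-SVP in the gas phase and a barrier is counted from the complex of the two partners, unless something else is named, and bond orders are Wiberg bond orders in the IAO basis. How do C1-O3 and O9-C5 stand at a point on the climb? At 24% of the stretch of the path in which the bonds change, the electronic energy at B3LYP-D3(BJ)/def2-SVP in the gas phase is 10.7 kcal/mol above the complex of the two partners, with C1-O3 at 2.16 Å (bond order 0.14), O9-C5 at 2.28 Å (0.16). Where does the transition state lie? 43% of the stretch of the path in which the bonds change lies before the transition state. How high does it stand? The climb to it comes to a barrier of 13.3 kcal/mol above the complex of the two partners, in electronic energy at B3LYP-D3(BJ)/def2-SVP in the gas phase. Beside it stands a barrier of 14.0 kcal/mol above the complex of the two partners, in electronic energy at ωB97M-V/def2-TZVP//B3LYP-D3(BJ)/def2-SVP in the gas phase. How far have the two forming bonds come at the transition state? Early or late is judged here by the bond orders: on average the two forming bonds have come 30% of their way at the transition state (early under 40%, late over 60%), which makes it early; the place on the way, in per cent of the stretch, is a second measure. Along the path the bonds change in one stage.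

And at a point beyond the transition state, where do C1-O3 and O9-C5 stand? At 74% of the stretch of the path in which the bonds change, the electronic energy at B3LYP-D3(BJ)/def2-SVP in the gas phase is 0.2 kcal/mol below the complex of the two partners, with C1-O3 at 1.56 Å (bond order 0.80), O9-C5 at 1.84 Å (0.61). From the point at 74% of that stretch the energy has 22.8 kcal/mol yet to fall to the minimum at the product end of the path. The step has a reaction energy of -23.0 kcal/mol between the minima at the two ends of the path, in electronic energy at B3LYP-D3(BJ)/def2-SVP in the gas phase. On the same geometries the more reliable ωB97M-V/def2-TZVP gives this step a reaction energy of -32.6 kcal/mol.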